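The reaction as drawn, `C/[CH:9]=[CH:2]/[CH2:4][CH2:6]/[CH:5]=[CH:7]/c1ccccc1F>>C[C@@H:9]([CH:2]=[CH2:4])[C@@H:7](c1ccccc1F)[CH:5]=[CH2:6]`, puts a methyl group on C9 and a fluorophenyl ring on C7. The ring carries its fluorine on the carbon next to the one attached to C7. C9 and C7 are each one end of a double bond, and the two methylene carbons C4 and C6 stand between those double bonds. The new bond C9-C7 forms and C4-C6 breaks. C2-C4 and C6-C5 rise to double bonds, while C9-C2 and C5-C7 drop to single bonds. As drawn, from left to right, this step is a Cope rearrangement.

The forecaster reasoned that the fluorophenyl ring on C7 would tighten the transition state. The methyl group on C9 was expected to add a little in the same direction. The forecaster concluded that C9-C7 would change before C4-C6. The forecaster judged that the product would be the less stable isomer because conjugation between the ring and the C5-C7 double bond would be lost. That loss was expected to push the transition state toward the product side, so a late transition state was expected. The forecaster reasoned that the ring at the forming bond would keep the barrier below that of the unsubstituted parent diene. The forecaster pictured one passage through a single saddle with no intermediate.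

Now to the calculation. Here the level is B3LYP-D3(BJ)/def2-SVP in the gas phase, energies are told in electronic energy and a barrier is measured from the minimum at the reactant end of the path, save where something else is named. Charges are IAO charges and bond orders are Wiberg bond orders in the IAO basis. Concerning the course of the path, the blind forecast that the path would run in one stage holds: the path has a single stage. At the transition state the six reacting atoms form a chair.

The two bonds to watch are C9-C7 and C4-C6. 5% of the way along the stretch of the path in which the bonds change, the electronic energy at B3LYP-D3(BJ)/def2-SVP in the gas phase lies 13.0 kcal/mol above the minimum at the reactant end of the path; C9-C7 measures 2.53 Å (bond order 0.07), C4-C6 measures 1.69 Å (0.89).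

Where does the transition state lie? The transition state lies at 50% of the stretch of the path in which the bonds change. The blind forecast that the transition state would be late does not hold: the two forming and breaking bonds have made 54% of their change in bond order at the transition state, on average: by that measure (under 40% early, over 60% late) it is central; where it lies on the way, in per cent of the stretch, is another measure.

Do C9-C7 and C4-C6 change together or one after the other? C9-C7 has made half of its change by 55% of the stretch of the path in which the bonds change, and C4-C6 has made half of its change by 41% of that stretch. On the sequence of these two bonds, the blind forecast that C9-C7 would change before C4-C6 along the path has the numbers leaning against it: they put C4-C6 ahead, though not by enough on every measure for a firm call.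

How high is the pass? One figure for it is a barrier of 38.8 kcal/mol at ωB97M-V/def2-TZVP//B3LYP-D3(BJ)/def2-SVP in the gas phase, in electronic energy, above the minimum at the reactant end of the path. The path's own figure is a barrier of 33.6 kcal/mol at B3LYP-D3(BJ)/def2-SVP in the gas phase, in electronic energy, above the minimum at the reactant end of the path. The blind forecast of 31.0 kcal/mol for the barrier in electronic energy above the minimum at the reactant end of the path at B3LYP-D3(BJ)/def2-SVP in the gas phase was 2.6 kcal/mol too low.

Now look again at C9-C7 and C4-C6. 95% of the way along the stretch of the path in which the bonds change, the electronic energy at B3LYP-D3(BJ)/def2-SVP in the gas phase lies 18.0 kcal/mol above the minimum at the reactant end of the path; C9-C7 measures 1.67 Å (bond order 0.87), C4-C6 measures 2.66 Å (0.05). The point at 95% of that stretch is not the path's end: its energy stands 10.1 kcal/mol above the minimum at the product end of the path. The step has a reaction energy of 7.9 kcal/mol at B3LYP-D3(BJ)/def2-SVP in the gas phase, in electronic energy, between the minima at the two ends of the path.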